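Start from the drawing, where a methyl ester and a cyclobutyl ring sit at the two ends of the reacting chain: `CO[C:6](=[O:8])[CH-:5][N+:7]#[C:9]C1CCC1>>CO[c:6]1[o:8][c:9](C2CCC2)[n:7][cH:5]1`.

The step drawn here, read from left to right, is a ring closure of a C-acyl nitrile ylide to an oxazole.

The left side is one molecule, open-chain apart from its cyclobutyl ring, with formal charges on two atoms: minus on C5, plus on N7. C5 bears one hydrogen. C6 is the ester's carbonyl carbon, O8 its carbonyl oxygen, and the methoxy group also sits on C6. N7 is triply bonded to C9, and C9 carries the cyclobutyl ring. The right side is also one molecule, an oxazole, neutral as drawn: a five-membered ring with one oxygen and one nitrogen in it, and with the methoxy group and the cyclobutyl ring as substituents. One new bond appears on the product side: C9-O8 forms and closes the ring. No bond is gone outright as drawn. C6-O8 drops to a single bond, and that oxygen now stands in the ring. C9-N7 drops from a triple to a double bond. C5-C6 rises to a double bond. Both formal charges are absent on the product side, and the methoxy group now sits on a ring carbon.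

Each reaction energy is the difference between the reactant and the product, each at its lowest located minimum: what the product side has, less what the reactant side has; everything here is at B3LYP-D3(BJ)/def2-SVP in the gas phase, the geometries and harmonic frequencies too; the class is one in which one molecule becomes another; the free energies refer to 298.15 K and to ideal gases at 1 atm each; by the entropy term is meant minus the temperature times the step's change of entropy: plus where entropy falls, minus where it rises. The electronic reaction energy of this step, -21.1 kcal/mol, becomes -17.9 kcal/mol in free energy: the correction amounts to +3.2 kcal/mol. Zero-point energy and thermal enthalpy give +1.1 kcal/mol of the correction, the entropy term +2.1 kcal/mol. For the 17,607 computed steps of whatever class in which one molecule becomes another, the largest with 26 non-hydrogen atoms, the correction has a median of +0.1 kcal/mol, and four in five lie between -1.6 kcal/mol and +3.1 kcal/mol; where no class is known, the rule by the count of molecules adds nothing to the electronic reaction energy; keep a margin of 3.0 kcal/mol. Taken by itself, this class has 54 counted steps with a median correction of +4.0 kcal/mol, and +2.9 kcal/mol to +4.7 kcal/mol holds four in five; this step lies inside that range. For a further step of the class: add 4.0 kcal/mol to its electronic reaction energy to obtain the one in free energy; margin 1.1 kcal/mol (how far that range reaches from its median: at least four in five of the counted steps stay within that margin); the two margins come from how far the corrections scatter; the error of the level itself is in neither. On this step the rule by the count of molecules adds nothing: -21.1 kcal/mol against -17.9 kcal/mol computed, 3.2 kcal/mol apart, outside the count's margin of 3.0 kcal/mol. By the class's rule the estimate is -21.1 kcal/mol plus 4.0 kcal/mol, or -17.1 kcal/mol: a gap of 0.8 kcal/mol to the computed -17.9 kcal/mol, inside that rule's margin of 1.1 kcal/mol; here the class's rule comes nearer. For steps of this kind the more reliable ωB97M-V/def2-TZVP puts the electronic reaction energy about 8 kcal/mol lower than B3LYP-D3(BJ)/def2-SVP does, which would make it about -29 kcal/mol for this step.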